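Student: When I see several values for one saddle point, which of them is "the barrier"?

Tutor: Let us begin with the step as drawn: `C[C:8](=[O:4])[N-:1][N+:7]#[C:3]c1ccc(OC(F)(F)F)cc1>>C[c:8]1[o:4][c:3](-c2ccc(OC(F)(F)F)cc2)[n:7][n:1]1`. C3 carries a benzene ring, and that ring has a trifluoromethoxy group para to C3. C3 is triply bonded to N7, the atom with the formal positive charge. Next to N7 stands N1, with the formal negative charge, and N1 sits on C8. C8 is a carbonyl carbon: it carries a methyl group and a double bond to O4. In the product, O4 is bonded to C3, and a ring of five atoms stands closed: C3, O4, C8, N1 and N7. The new bond is C3-O4.

The step drawn here, read from left to right, is a ring closure of an N-acyl nitrile imine to a 1,3,4-oxadiazole.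

How high is the saddle point on the way to that ring? And how does the number move from one kind of energy to the next? All the values you have seen belong to one and the same saddle point, and each one answers for its own kind of energy.

Let us fix the convention first: unless something else is named, an energy here is an electronic energy at ωB97M-V/def2-TZVP on geometries from B3LYP-D3(BJ)/def2-SVP in the gas phase, and a barrier is counted from the reactant at its lowest located minimum. On that convention the climb comes out as a 4.4 kcal/mol barrier in electronic energy above the reactant at its lowest located minimum at ωB97M-V/def2-TZVP//B3LYP-D3(BJ)/def2-SVP in the gas phase. With zero-point energy included, the calculation has a 4.2 kcal/mol barrier in electronic energy with zero-point energy above the reactant at its lowest located minimum at ωB97M-V/def2-TZVP//B3LYP-D3(BJ)/def2-SVP in the gas phase. Enthalpy is the next kind, and for it the step has a 3.5 kcal/mol barrier in enthalpy above the reactant at its lowest located minimum at ωB97M-V/def2-TZVP//B3LYP-D3(BJ)/def2-SVP in the gas phase.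

Now comes free energy, first with harmonic modes throughout, where the step has a 6.1 kcal/mol barrier in free energy (harmonic, 1 atm) above the reactant at its lowest located minimum at ωB97M-V/def2-TZVP//B3LYP-D3(BJ)/def2-SVP in the gas phase. Going from electronic energy to free energy (harmonic, 1 atm) at B3LYP-D3(BJ)/def2-SVP in the gas phase raises the barrier, counted from the reactant at its lowest located minimum, by 1.7 kcal/mol. Treat the low modes after Grimme, and the step has a 5.2 kcal/mol barrier in free energy (low modes after Grimme, 1 atm) above the reactant at its lowest located minimum at ωB97M-V/def2-TZVP//B3LYP-D3(BJ)/def2-SVP in the gas phase. Going from electronic energy to free energy (low modes after Grimme, 1 atm) at B3LYP-D3(BJ)/def2-SVP in the gas phase moves the barrier, counted from the reactant at its lowest located minimum, by 0.8 kcal/mol, which counts as about the same.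

The standard state of a free energy for a dissolved species is the reference concentration at which that species is counted. Taken at such a concentration, the harmonic treatment gives a 6.1 kcal/mol barrier in free energy (harmonic, 1 M) above the reactant at its lowest located minimum at ωB97M-V/def2-TZVP//B3LYP-D3(BJ)/def2-SVP in the gas phase. With the low modes after Grimme, the step has a 5.2 kcal/mol barrier in free energy (low modes after Grimme, 1 M) above the reactant at its lowest located minimum at ωB97M-V/def2-TZVP//B3LYP-D3(BJ)/def2-SVP in the gas phase.

Now to where the step leads, the oxadiazole `Cc1nnc(-c2ccc(OC(F)(F)F)cc2)o1`. The step carries a -42.6 kcal/mol reaction energy in electronic energy between the minima at the two ends of the path at ωB97M-V/def2-TZVP//B3LYP-D3(BJ)/def2-SVP in the gas phase. The same step carries a -33.7 kcal/mol reaction energy in electronic energy between the minima at the two ends of the path at B3LYP-D3(BJ)/def2-SVP in the gas phase.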